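Look at the two partners as drawn. The first is `O=C1CC[N+:3](=[CH2:8])[N-:4]1`, a five-membered ring holding a carbonyl group and two adjacent nitrogens. N4 carries the formal negative charge and sits right beside the carbonyl carbon. N3 carries the formal positive charge and holds the outer methylene carbon, C8, by a double bond. C8 and N4 are the two ends that can take up a new partner, with N3 between them. The second partner is `c1coc([C:5]#[CH:1])c1`, a terminal alkyne. C5 of the triple bond carries the furan ring, and C1 carries just a hydrogen.

Each end of the ring partner has to bond to one alkyne carbon, and there are two ways to pair them. In the substituted carbon at carbon path, C8-C5 and N4-C1 form: `O=C1CC[N+:3](=[CH2:8])[N-:4]1.c1coc([C:5]#[CH:1])c1>>O=C1CC[N:3]2[CH2:8][C:5](c3ccco3)=[CH:1][N:4]12`. In the substituted carbon at nitrogen path, C8-C1 and N4-C5 form: `O=C1CC[N+:3](=[CH2:8])[N-:4]1.c1coc([C:5]#[CH:1])c1>>O=C1CC[N:3]2[CH2:8][CH:1]=[C:5](c3ccco3)[N:4]12`. On both paths, C8-N3 drops to a single bond, and the two alkyne carbons stay joined by a double bond. Either way the product has two fused five-membered rings, with the furan attached to one of them. What differs is whether the furan-bearing carbon ends up beside the methylene carbon or beside the nitrogen.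

From the structures alone one would expect C8 to act as the electrophilic end of the ring partner and N4 as its nucleophilic end. The forecaster reasoned that the furan ring would polarize the triple bond and leave C1 as the carbon best suited to bond to C8. It reasoned that positive charge would then build on C5, where the furan ring could help carry it. N4 would then close onto C5. The rival pairing should leave that charge on C1 with nothing to help it, and should bring the furyl group up against C8. The forecaster expected that the substituted carbon at nitrogen path would have the lower barrier, and that the gap would be moderate.

Here the level is ωB97M-V/def2-TZVP//B3LYP-D3(BJ)/def2-SVP in the gas phase, energies are told in electronic energy and a barrier is measured from the separated molecules, save where something else is named. As for the two barriers, the blind forecast that the substituted carbon at nitrogen path would have the lower barrier does not hold: the barrier in electronic energy above the separated molecules at ωB97M-V/def2-TZVP//B3LYP-D3(BJ)/def2-SVP in the gas phase on the substituted carbon at nitrogen path, 10.1 kcal/mol, is higher than that on the substituted carbon at carbon path, 7.1 kcal/mol. The blind forecast of 3.0 kcal/mol for the gap by which the substituted carbon at nitrogen path would lie below the other, both barriers taken in electronic energy above the separated molecules at ωB97M-V/def2-TZVP//B3LYP-D3(BJ)/def2-SVP in the gas phase, came out 6.0 kcal/mol too large.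

Next come the saddle points, one pairing at a time. The charges are IAO charges and the bond orders are of Wiberg's kind, in the IAO basis, at B3LYP-D3(BJ)/def2-SVP. With C5 paired to C8, the optimised structure has lengths of 2.28 Å for C8-C5 and 2.17 Å for N4-C1 at the transition state of the substituted carbon at carbon path. At the transition state of the substituted carbon at carbon path, C8-C5 and N4-C1 are about equally far along. With C5 paired to N4, the calculation finds lengths of 2.09 Å for C8-C1 and 2.63 Å for N4-C5 at the transition state of the substituted carbon at nitrogen path. At the transition state of the substituted carbon at nitrogen path, N4-C5 is less advanced than C8-C1. The transition state is early in both paths.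

Now set the two climbs side by side: the barrier in electronic energy above the separated molecules at ωB97M-V/def2-TZVP//B3LYP-D3(BJ)/def2-SVP in the gas phase of the substituted carbon at carbon path lies 3.0 kcal/mol below that of the substituted carbon at nitrogen path. The substituted carbon at carbon path is favoured over the substituted carbon at nitrogen path, of the paths computed.

Which atoms carry the charge in the two saddle points? At the methylene carbon, the charge on C8 at the transition state of the substituted carbon at nitrogen path, -0.16 e, and that at the transition state of the substituted carbon at carbon path, -0.16 e, are about the same. At the nitrogen end, the charge on N4 at the transition state of the substituted carbon at nitrogen path, -0.32 e, is more negative than that at the transition state of the substituted carbon at carbon path, -0.28 e.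

Now the products. The reaction energy in electronic energy between the separate, relaxed molecules of the two sides at ωB97M-V/def2-TZVP//B3LYP-D3(BJ)/def2-SVP in the gas phase on the substituted carbon at nitrogen path, -60.0 kcal/mol, is higher than that on the substituted carbon at carbon path, -62.0 kcal/mol.

Finally, the barriers can be read at the method used for the geometries: the barrier in electronic energy above the separated molecules at B3LYP-D3(BJ)/def2-SVP in the gas phase on the substituted carbon at nitrogen path, 3.7 kcal/mol, and that on the substituted carbon at carbon path, 3.1 kcal/mol, are about the same.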